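`COC(=O)[C:4]1=[C:5](c2ccc(C#N)cc2)[CH2:8][S:3](=O)(=O)[CH2:7]1`

C4 carries a methyl ester group and C5 carries a para-cyanophenyl group, and a double bond joins these two carbons inside a five-membered ring. Next to C4 stands the methylene carbon C7, next to C5 the methylene carbon C8, and both methylene carbons are bonded to S3, which closes the ring and bears two oxygen atoms on double bonds. Neither methylene carbon bears any group besides its two hydrogens. The two halves of the ring differ as drawn: C7 is attached to the ester-bearing carbon, C8 to the aryl-bearing carbon.

What does the reaction do to this ring? As drawn, it runs `COC(=O)[C:4]1=[C:5](c2ccc(C#N)cc2)[CH2:8][S:3](=O)(=O)[CH2:7]1>>COC(=O)[C:4]([C:5](c1ccc(C#N)cc1)=[CH2:8])=[CH2:7].O=[S:3]=O`.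

Which bonds have to change? S3 ends up bonded to its two oxygens alone, so C8-S3 breaks and C7-S3 breaks, and the sulfur departs as sulfur dioxide. C8-C5 rises to a double bond, C4-C7 rises to a double bond, and C5-C4 drops to a single bond. Two bonds break, and no bond forms between atoms that were apart: the other three changes are changes of order along one carbon chain.

What remains of the ring? An open chain of four carbons, C8, C5, C4 and C7, with a double bond at each end. The ester group stays on C4 and the para-cyanophenyl group stays on C5, so both groups stand on the two inner carbons of the diene `C=C(C(=C)c1ccc(C#N)cc1)C(=O)OC`. All five changes belong to the same step.

How high is the pass between the ring and these two products?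

Each number in a solvent rests on single points at the gas-phase geometries, in electronic energy at B3LYP-D3(BJ)/def2-SVP, and is set against the gas phase; the barrier is counted from the minimum at the reactant end of the path; up to 0.5 kcal/mol counts as about the same. The calculation gives a barrier of 19.1 kcal/mol in the gas phase. The conductor-like model raises the barrier by 2.7 kcal/mol in acetonitrile and raises it by 1.6 kcal/mol in toluene. SMD raises the barrier by 3.1 kcal/mol in acetonitrile and raises it by 1.8 kcal/mol in toluene. Which of the two continuum models is used, the conductor-like one or SMD, moves the barrier by no more than 0.5 kcal/mol for either solvent.

By charge is meant the IAO charge. The labelled atoms are, as drawn, S3, the two methylene carbons C7 and C8, and the two ring carbons C4 and C5 that bear the ester and the para-cyanophenyl group; at them C8-S3 breaks, C7-S3 breaks, C8-C5 rises to a double bond, C4-C7 rises to a double bond and C5-C4 drops to a single bond. At the transition state the labelled atoms bear 0.69 e less charge, signs aside, than at the reactant end of the path. Of every 100 steps computed alike whose labelled atoms bear over 0.10 e less charge, signs aside, at the transition state, acetonitrile in the conductor-like model lowers the barrier in 31, leaves it about the same in 36 and raises it in 33: this step is one of the 33 with the higher barrier; in SMD acetonitrile raises this step's barrier. This step's gas-phase barrier is better taken from ωB97M-V/def2-TZVP, which on the same geometries gives 33.2 kcal/mol.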